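The drawn reaction, `C/[CH:1]=[N+:3](/C)[O-:7].C[C:4](C(F)(F)F)=[O:9]>>C[C@@H:1]1[N:3](C)[O:7][C@@:4](C)(C(F)(F)F)[O:9]1`, puts a methyl group on each reacting carbon, C1 and C4, a trifluoromethyl group on C4 as well, and a methyl group on N3. As drawn, from left to right, this step is a 1,3-dipolar cycloaddition of a nitrone to a carbonyl group.

The nitrone is `C/[CH:1]=[N+:3](/C)[O-:7]`: C1 carries one hydrogen and is double-bonded to N3, N3 bears a formal positive charge, and O7 bears a formal negative charge. Its partner is the trifluoromethyl ketone `C[C:4](C(F)(F)F)=[O:9]`, with C4 double-bonded to O9. The product side holds one molecule, `C[C@@H:1]1[N:3](C)[O:7][C@@:4](C)(C(F)(F)F)[O:9]1`. That molecule contains a five-membered ring of two carbons, two oxygens and one nitrogen. Two bonds are new: C1-O9 forms between the nitrone carbon and the ketone oxygen, and O7-C4 forms between the nitrone oxygen and the ketone carbon. No bond is gone from the drawing, but two double bonds are: C1-N3 drops to a single bond, and O9-C4 drops to a single bond. The formal charges on N3 and O7 are absent from the product. In the product, C4 carries both O7 and O9, and C1 carries O9 and N3. C1 and C4 each bear four different groups there, and the drawing fixes the configuration at both carbons.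

Throughout this class two molecules become one; the geometries, the harmonic frequencies and the energies all come from one level, B3LYP-D3(BJ)/def2-SVP in the gas phase; for both reaction energies the reactant side's energy is taken off the product side's: a difference between the separate, relaxed molecules of the two sides; free energies are for ideal gases at 298.15 K, each species at 1 atm. This step's reaction energy is -21.7 kcal/mol in electronic energy and -2.5 kcal/mol in free energy: a correction of +19.2 kcal/mol. By itself the entropy term is +16.5 kcal/mol: of two molecules' translation and rotation only one molecule's is left in the product; the rest of the correction, +2.7 kcal/mol, is zero-point energy and thermal enthalpy. For the 22,021 computed steps of whatever class in which two molecules become one, the largest with 28 non-hydrogen atoms, the corrections centre on a median of +18.1 kcal/mol, with four in five between +16.1 kcal/mol and +19.7 kcal/mol; where no class is known, add 18.1 kcal/mol to the electronic reaction energy and keep a margin of 2.0 kcal/mol. That count is mostly of cycloadditions, though, and a whole class of any kind can lie outside its margin, often at about 15 kcal/mol. Within the class, over 36 counted steps, the correction has its median at +18.1 kcal/mol; +17.3 kcal/mol to +18.7 kcal/mol holds four of five; this step's own correction lies over that range. To estimate the reaction energy in free energy of a further step of this class, add 18.1 kcal/mol to its electronic reaction energy and allow 0.8 kcal/mol (how far that range reaches from its median); it is the correction's spread that the margin measures: how accurate the reaction energy is at this level is another matter. On this step, by the count of molecules alone, -21.7 kcal/mol plus 18.1 kcal/mol gives -3.6 kcal/mol, 1.1 kcal/mol from the computed -2.5 kcal/mol: inside the count's margin of 2.0 kcal/mol. Worked with the class's median, -21.7 kcal/mol plus 18.1 kcal/mol comes to -3.6 kcal/mol, 1.1 kcal/mol from the computed -2.5 kcal/mol, outside the class's margin of 0.8 kcal/mol; the two estimates are equally close.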